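`C[C:9](C)=[CH:10][N+](=O)[O-].C[C:4](=[O:8])[O:5][OH:6]>>C[C:9]1(C)[C@H:10]([N+](=O)[O-])[O:6]1.C[C:4]([OH:8])=[O:5]`

`C[C:9](C)=[CH:10][N+](=O)[O-].Clc1ccc([C:4](=[O:8])[O:5][OH:6])cc1>>C[C:9]1(C)[C@H:10]([N+](=O)[O-])[O:6]1.Clc1ccc([C:4]([OH:8])=[O:5])cc1`

The pair shown is made of two reactions of a single class: each time, from left to right as drawn, an epoxidation of an alkene by a peracid (the Prilezhaev reaction).

A single group separates the two reactions: C4 bears a methyl group in the methyl member and a 4-chlorophenyl group in the 4-chlorophenyl member. The left-hand side of each reaction holds two molecules. One is a nitro compound whose C9 carries two methyl groups and is double-bonded to C10, which carries the nitro group. The other is the peracid, in which C4 is double-bonded to O8 and singly bonded to O5, with O5 bonded to O6 and O6 to H6.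

The right-hand side also holds two molecules: an epoxide, whose three-membered ring consists of one oxygen and two carbons, and a carboxylic acid. New on the right-hand side are C9-O6, C10-O6 and H6-O8, while O6-H6 and O6-O5 are gone. C9-C10 drops to a single bond, C4-O8 drops to a single bond, and O5-C4 rises to a double bond.

The changed group stands directly on C4 on both sides, an atom whose bonds to O5 and O8 change. In the 4-chlorophenyl member, the chlorine lies on the ring position opposite the carbon bonded to C4. On the left-hand side, O5 lies between C4 and O6. On the right-hand side, the changed group belongs to the acid, the molecule that holds none of C9, C10 and O6.

Right-hand side less left-hand side, taken between the separate, relaxed molecules of the two sides: that is either member's reaction energy; which member has the lower, that is the more negative, reaction energy is said only for differences above 1.0 kcal/mol; gas phase and electronic energy are common to the four reaction energies; reactants and products keep the structures optimised at B3LYP-D3(BJ)/def2-SVP, at whichever level their energy is computed.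

At B3LYP/def2-SVP the methyl member shows a reaction energy of -49.0 kcal/mol, the 4-chlorophenyl member one of -50.1 kcal/mol; the two differ by 1.1 kcal/mol, with the 4-chlorophenyl member the lower.

Taken at B3LYP-D3(BJ)/def2-SVP, the reaction energy is -49.1 kcal/mol in the methyl member's case and -50.1 kcal/mol in the 4-chlorophenyl member's; with a difference of 1.0 kcal/mol no lower member is named.

On paper, the 4-chlorophenyl member's reaction forwards and the methyl member's backwards add up to an exchange, whose energy is the 4-chlorophenyl member's reaction energy less the methyl member's.

Between B3LYP/def2-SVP and B3LYP-D3(BJ)/def2-SVP the shifts in reaction energy are -0.1 kcal/mol for the methyl member, 0.0 kcal/mol for the 4-chlorophenyl member; with its sign, the difference is -1.1 kcal/mol before and -1.0 kcal/mol after the change, 0.1 kcal/mol apart.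

The count for this class covers 756 pairs built from 492 reactions: one reaction energy shifts by 0.1 kcal/mol and a pair's difference by 0.1 kcal/mol (median sizes); in eight pairs out of ten the difference changes by 0.2 kcal/mol at most; a lower member is named at B3LYP/def2-SVP in 426 pairs; at B3LYP-D3(BJ)/def2-SVP that member stays lower in 410, gives way in none, and the call is too close in 16; this pair was itself counted for the class.

Looking ahead to the next pair of this class, carry the difference at B3LYP/def2-SVP over unchanged; eight times out of ten the difference at B3LYP-D3(BJ)/def2-SVP lies within 0.2 kcal/mol of that; of the 426 ranked pairs the ranking survives in 410; in this class one reaction energy alone shifts no more than a difference changes: 0.1 kcal/mol against 0.1 kcal/mol in the median; the counts compare one setting with the other and give no verdict on either level.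

For this pair the rule is off by 0.1 kcal/mol, a miss within the 0.2 kcal/mol that covers eight pairs in ten; the 4-chlorophenyl member lies lower at B3LYP/def2-SVP, while at B3LYP-D3(BJ)/def2-SVP no lower member can be named.

How often such an estimate holds was counted on some computed cases of the class; for further cases it may hold less often.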